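Every bond stays in place through this step, and the start and the end are drawn alike: `O=C(N[C@@H]1[C@@H](O)[C@H](O)[C@@H](CO)O[C@H]1O)[CH2:3][N:2]([C:4](=[O:1])/[CH:5]=C/c1ccc(O)c(O)c1)[CH2:6]c1ccccc1`. Behind both energies and geometries stands OrbMol v2 (a neural network potential). At the far end of the chain sits a sugar ring with its hydroxyl groups and a hydroxymethyl arm, and a secondary amide links that ring to C3. From C3 the chain reaches N2, which also holds C6, a benzylic carbon bearing a phenyl ring. N2 is bonded to C4, the carbonyl carbon that carries O1 and C5, and C5 begins an alkene leading to a benzene ring with adjacent hydroxyl groups. The moving part is C4-N2. The motion is a turn around the carbon-nitrogen bond of a tertiary amide. The sugar and the aromatic rings lie away from this axis and ride along with their anchor atoms.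

The drawing leaves several things open. Which of C3 and C6 stands beside O1 at each end of the step? Where do the torsions stand at the top of the path? Does C4-N2 stretch on the way up, and does N2 fold into a pyramid there? Does the carbonyl respond, and does the group on C4 stay still? What does the crossing cost?

Begin with the sides. In the form it leaves C6 stands on the side of O1, and in the form it reaches C3 does. The torsions then trace the path. The torsion O1-C4-N2-C3 reads 67° at the transition state, against about 155° in the form it leaves and about 10° in the form it reaches. In the form it leaves the torsion O1-C4-N2-C6 is about -10°, at the saddle point -73°, in the form it reaches about -165°. At the saddle point C6 and C3 straddle the carbonyl plane and lean toward O1.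

Bond lengths and angles come next. C4-N2 passes from 1.38 Å in the form it leaves to 1.44 Å at the saddle and to 1.37 Å in the form it reaches. The sum of the three bond angles at N2 goes from 359° in the form it leaves to about 345° at the transition state and to 360° in the form it reaches. C4-O1 passes from 1.22 Å through 1.21 Å in the transition structure to 1.22 Å. C4-C5 measures 1.47 Å at the transition state, against 1.49 Å in the form it leaves and 1.49 Å in the form it reaches. The group joined through C4-C5 turns as well. The potential imitates ωB97M-V/def2-TZVPD.

The energies come last. Gas-phase electronic energy is meant, counted from the first minimum, unless noted. The path crosses a saddle point 12.6 kcal/mol above the start in electronic energy, with 12.8 kcal/mol as the free energy of activation at 298 K (Grimme's treatment of low modes) beside it. A single starting conformer underlies the barrier. End minus start comes to 0.4 kcal/mol in electronic energy, and the two count as level. In free energy at 298 K the end lies at 0.5 kcal/mol against the start. Just one of the two ways over the top was followed.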